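`c1coc([C@H:7]2[C@H:4]3[CH:6]=[CH:10][C@H:1]([CH:2]=[CH:3]3)[CH2:11]2)n1>>[cH:10]1[cH:6][cH:4][cH:3][cH:2][cH:1]1.c1coc([CH:7]=[CH2:11])n1`
`c1cc([C@@H:7]2[C@@H:4]3[CH:6]=[CH:10][C@@H:1]([CH:2]=[CH:3]3)[CH2:11]2)co1>>[cH:10]1[cH:6][cH:4][cH:3][cH:2][cH:1]1.c1cc([CH:7]=[CH2:11])co1`
One class holds both reactions shown: taken from left to right as drawn, either one is a retro-Diels-Alder loss of an alkene from a bicyclooctadiene to an arene.

The oxazol-2-yl member and the 3-furyl member share one skeleton: a six-membered ring of C1, C2, C3, C4, C6 and C10 with the two double bonds C2-C3 and C6-C10, bridged across C1 and C4 by the two-carbon link C7-C11. Each left-hand side is one such bicyclic molecule; each right-hand side is two molecules, benzene and an alkene that carries the group. The bond changes are common to both members. C4-C7 and C1-C11 break, and the two-carbon link comes away from the ring. C11-C7 rises to a double bond, and the six ring atoms end up as the benzene ring, which carries no group. No new bond joins two atoms that stood apart on the left. The one group that is changed is the one on C7. In the oxazol-2-yl member it is a five-membered ring holding oxygen and nitrogen, joined through the carbon between those two atoms. In the 3-furyl member it is a five-membered ring holding oxygen alone, joined through a carbon one atom removed from that oxygen. On the left-hand side the group sits on an atom whose bonds change, the C7 end of C4-C7. On the right-hand side that carbon is one end of the double bond, with C11 as the methylene end.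

Right-hand side less left-hand side, taken between the separate, relaxed molecules of the two sides: that is either member's reaction energy; in the solvent model no structure is relaxed again: reactants and products stand as optimised in the gas phase; two reaction energies within 1.0 kcal/mol of each other are too close to call; otherwise the more negative one is named as the lower; the reaction energies compared are electronic ones, from the single level B3LYP-D3(BJ)/def2-SVP.

Taken in the gas phase, the reaction energy is -8.1 kcal/mol in the oxazol-2-yl member's case and -9.1 kcal/mol in the 3-furyl member's: too close to call, the difference being 1.0 kcal/mol.

The oxazol-2-yl member has a reaction energy of -8.8 kcal/mol in a conductor-like polarizable continuum model of toluene, the 3-furyl member one of -10.2 kcal/mol; the two differ by 1.4 kcal/mol, with the 3-furyl member the lower.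

Run the 3-furyl member's reaction forwards and the oxazol-2-yl member's backwards, on paper: the energy of that exchange is the 3-furyl member's reaction energy less the oxazol-2-yl member's.

The oxazol-2-yl member's reaction energy shifts by -0.7 kcal/mol between the gas phase and the conductor-like model of toluene; the 3-furyl member's shifts by -1.1 kcal/mol; the difference reads -1.0 kcal/mol in the gas phase and -1.4 kcal/mol in the conductor-like model of toluene and so changes by 0.4 kcal/mol.

In this class, where 62 pairs of 62 reactions are counted, signs aside, the median is 0.7 kcal/mol for a reaction energy's shift and 0.1 kcal/mol for a difference's change, and 0.3 kcal/mol bounds the change in eight pairs out of ten; 26 pairs can be ranked in the gas phase, and in the conductor-like model of toluene the ranking is unchanged in 25, reversed in none and lost, as too close, in 1; the pairs counted for the class include this pair.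

In the case of one more pair from this class, take the difference as it stands in the gas phase and use that value in the conductor-like model of toluene: eight pairs out of ten stay within 0.3 kcal/mol; the lower member stays the lower in 25 of 26 pairs that can be ranked; single reaction energies are shifted at least twice as much, 0.7 kcal/mol against 0.1 kcal/mol in the median; the accuracy of the continuum model is not what these counts test.

Held against that rule, this pair's difference changes by 0.4 kcal/mol, outside the rule's 0.3 kcal/mol; and a ranking is possible in the conductor-like model of toluene (the 3-furyl member lower) but not in the gas phase.

How often such an estimate holds was counted on some computed cases of the class; for further cases it may hold less often.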